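Which end of the alkyne joins which end of the other molecule, you ask, and how high is the barrier each way? Let us begin with what is drawn. In `O=[N+]([O-])c1ccc([C:9]#[N+:2][O-:6])cc1` the carbon C9 carries the para-nitrophenyl ring and is triple-bonded to N2, and N2 is bonded to O6. The drawing puts a formal positive charge on N2 and a formal negative charge on O6. The nitro group stands at the far side of the benzene ring, away from the three atoms of this chain. The other molecule, `FC(F)(F)[C:5]#[CH:4]`, has a triple bond between C5 and C4. C5 carries the trifluoromethyl group and C4 carries a hydrogen. The two ends of the chain, C9 and O6, must each bond to one alkyne carbon, and there are two ways of pairing them.

One way is drawn as `O=[N+]([O-])c1ccc([C:9]#[N+:2][O-:6])cc1.FC(F)(F)[C:5]#[CH:4]>>O=[N+]([O-])c1ccc(-[c:9]2[n:2][o:6][cH:4][c:5]2C(F)(F)F)cc1`. This is the substituted carbon at carbon path: C9-C5 forms and O6-C4 forms, and the aryl-bearing C9 ends up beside the trifluoromethyl-bearing C5. The other way is `O=[N+]([O-])c1ccc([C:9]#[N+:2][O-:6])cc1.FC(F)(F)[C:5]#[CH:4]>>O=[N+]([O-])c1ccc(-[c:9]2[n:2][o:6][c:5](C(F)(F)F)[cH:4]2)cc1`. This is the substituted carbon at oxygen path: C9-C4 forms and O6-C5 forms, and the trifluoromethyl-bearing C5 ends up bonded to O6, while C4 and its hydrogen stand beside C9. Nothing leaves on either path. Count the new ring with your finger: C9, N2, O6 and the two alkyne carbons make a five-membered ring in both products, and the two products differ in where the trifluoromethyl group sits.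

What might one look for in these drawings before any calculation? The forecaster reasoned that the oxygen end would be small and the aryl-bearing end large. It thought that the trifluoromethyl group would shield C5 and leave C4 open. The forecaster argued that C9 should go to the open C4, and that the small O6 should take C5. It reasoned that the two large groups would then lie as far apart as the ring could let them. The forecaster expected that the new carbon-carbon bond of the substituted carbon at carbon path would join two encumbered centres. The forecaster expected that the substituted carbon at oxygen path would have the lower barrier, and it guessed a definite gap between the two.

The level is ωB97M-V/def2-TZVP//B3LYP-D3(BJ)/def2-SVP in the gas phase, the energies are given in electronic energy and a barrier is counted from the separated molecules, unless something else is named. The blind forecast that the substituted carbon at oxygen path would have the lower barrier does not hold: the barrier in electronic energy above the separated molecules at ωB97M-V/def2-TZVP//B3LYP-D3(BJ)/def2-SVP in the gas phase on the substituted carbon at oxygen path, 13.3 kcal/mol, is higher than that on the substituted carbon at carbon path, 11.4 kcal/mol. On the size of the gap, the blind forecast of 2.0 kcal/mol for the gap by which the substituted carbon at oxygen path would lie below the other, both barriers taken in electronic energy above the separated molecules at ωB97M-V/def2-TZVP//B3LYP-D3(BJ)/def2-SVP in the gas phase, came out 3.9 kcal/mol too large.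

Now look at the saddle points themselves, where the reacting atoms form a ring of five atoms on each path. Each path makes one carbon-carbon bond and one carbon-oxygen bond, and these are the two distances to read. The optimised structure of the substituted carbon at carbon path has lengths of 2.29 Å for C9-C5 and 2.21 Å for O6-C4 at the transition state of the substituted carbon at carbon path. The saddle point of the other path shows lengths of 2.24 Å for C9-C4 and 2.31 Å for O6-C5 at the transition state of the substituted carbon at oxygen path. Before we ask how far these bonds have come, one convention is needed. Charges are IAO charges and bond orders are Wiberg bond orders in the IAO basis, at B3LYP-D3(BJ)/def2-SVP. The transition state is early in both paths. For the pair of forming bonds, at the transition state of the substituted carbon at carbon path, C9-C5 and O6-C4 are about equally far along.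

So what does the comparison of the two paths come to? The substituted carbon at carbon path is favoured over the substituted carbon at oxygen path, of the paths computed. In the calculation, the barrier in electronic energy above the separated molecules at ωB97M-V/def2-TZVP//B3LYP-D3(BJ)/def2-SVP in the gas phase of the substituted carbon at carbon path lies 1.9 kcal/mol below that of the substituted carbon at oxygen path.

What sets the two transition states apart? Begin with what they share: the two paths are about the same in the charge on C9 and the charge on O6, all at the transition state. Turn then to the alkyne carbons. The substituted carbon at carbon path has a charge of -0.14 e on C5 at the transition state of the substituted carbon at carbon path and a charge of -0.10 e on C4. The substituted carbon at oxygen path has a charge of -0.19 e on C4 at the transition state of the substituted carbon at oxygen path and a charge of -0.06 e on C5.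

Past the transition states lie the two products, and the reaction energy in electronic energy between the separate, relaxed molecules of the two sides at ωB97M-V/def2-TZVP//B3LYP-D3(BJ)/def2-SVP in the gas phase on the substituted carbon at oxygen path, -87.2 kcal/mol, is higher than that on the substituted carbon at carbon path, -89.4 kcal/mol. A second pair of barriers can stand beside the ones you have seen: the barrier in electronic energy above the separated molecules at B3LYP-D3(BJ)/def2-SVP in the gas phase on the substituted carbon at carbon path, 7.5 kcal/mol, is lower than that on the substituted carbon at oxygen path, 9.6 kcal/mol.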